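`FC(F)(F)OC[C:2]1([Cl:4])[N:5]=[N:8]1>>FC(F)(F)OC[C:2][Cl:4].[N:5]#[N:8]`

`O=C(C[C:2]1([Cl:4])[N:5]=[N:8]1)C(F)(F)F>>O=C(C[C:2][Cl:4])C(F)(F)F.[N:5]#[N:8]`

The pair shown is made of two reactions of a single class: each time, from left to right as drawn, a loss of dinitrogen from a diazirine to a carbene.

The single change between the two structures is one group: the trifluoromethoxy member carries a trifluoromethoxy group where the trifluoroacetyl member carries a trifluoroacetyl group. On the left-hand side of each reaction stands one molecule, a three-membered ring of one carbon and two nitrogen atoms, with a double bond between the two nitrogens. The ring carbon also bears a chlorine atom and a methylene carbon. In the labels of the drawing, the ring carbon is C2, the chlorine Cl4 and the nitrogens N5 and N8. On the right-hand side stand two molecules: dinitrogen, made of N5 and N8, and a carbene, whose carbon C2 holds Cl4 and the methylene carbon. Two bonds break, the same in both members: C2-N5 and C2-N8 are gone from the right-hand side. The right-hand side has a triple bond between N5 and N8 where the left-hand side has a double bond. In the trifluoromethoxy member the group is joined to the methylene through its oxygen, in the trifluoroacetyl member through its carbonyl carbon. On both sides of each reaction the group sits on that methylene: one carbon lies between it and C2.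

The four numbers rest on the structures optimised at B3LYP-D3(BJ)/def2-SVP; lower means more negative or less positive, and a lower member is named only where the two differ by more than 1.0 kcal/mol; either member's reaction energy is a difference between the separate, relaxed molecules of the two sides: right-hand side less left-hand side; the four reaction energies are electronic energies, computed for the gas phase.

The trifluoromethoxy member's reaction energy at B3LYP-D3(BJ)/def2-SVP amounts to 11.7 kcal/mol, the trifluoroacetyl member's to 14.7 kcal/mol: the trifluoromethoxy member is lower in reaction energy by 3.0 kcal/mol.

For the reaction energy at B3LYP-D3(BJ)/def2-TZVP the calculation returns 3.6 kcal/mol for the trifluoromethoxy member and 6.8 kcal/mol for the trifluoroacetyl member: the trifluoromethoxy member is lower in reaction energy by 3.2 kcal/mol.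

On paper, the trifluoroacetyl member's reaction forwards and the trifluoromethoxy member's backwards add up to an exchange, whose energy is the trifluoroacetyl member's reaction energy less the trifluoromethoxy member's.

From B3LYP-D3(BJ)/def2-SVP to B3LYP-D3(BJ)/def2-TZVP, -8.1 kcal/mol is the shift of the trifluoromethoxy member's reaction energy and -7.9 kcal/mol that of the trifluoroacetyl member's; that takes the difference from +3.0 kcal/mol to +3.2 kcal/mol: a change of 0.2 kcal/mol.

The count for this class covers 102 pairs built from 78 reactions: a reaction energy shifts by 7.7 kcal/mol in the median, a difference by 0.4 kcal/mol (sizes only); eight in ten differences change by 0.8 kcal/mol at most; 64 pairs can be ranked at B3LYP-D3(BJ)/def2-SVP, and at B3LYP-D3(BJ)/def2-TZVP the ranking is unchanged in 55, reversed in none and lost, as too close, in 9; the pairs counted for the class include this pair.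

If a pair is a new one of this class, take the difference at B3LYP-D3(BJ)/def2-TZVP to be its value at B3LYP-D3(BJ)/def2-SVP: within 0.8 kcal/mol of that value eight times out of ten; in 55 of the 64 ranked pairs the lower member stays the same; a difference changes by 0.4 kcal/mol in the median, a reaction energy on its own shifts by 7.7 kcal/mol: at least twice as much; what is measured is the change of level, not the error of either level.

For this pair the rule is off by 0.2 kcal/mol, a miss within the 0.8 kcal/mol that covers eight pairs in ten; the ranking is the same both times: the trifluoromethoxy member lies lower at B3LYP-D3(BJ)/def2-SVP and at B3LYP-D3(BJ)/def2-TZVP.

How often such an estimate holds was counted on some computed cases of the class; for further cases it may hold less often.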